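What does it cost to bring these two molecules to their transition state? The step as drawn is `C[CH:8]=[N+:4]=[N-:6].C[C:3](C)=[N:7]CC#N>>C[C@@H:8]1[N:4]=[N:6][N:7](CC#N)[C:3]1(C)C`. The step drawn here, read from left to right, is a 1,3-dipolar cycloaddition of a diazo compound to an imine. Partner A is `C[CH:8]=[N+:4]=[N-:6]`, which bears N4, N6 and C8, and partner B is `C[C:3](C)=[N:7]CC#N`, which bears C3 and N7.

On partner A, C8 carries a methyl group and one hydrogen and is double-bonded to N4, which is double-bonded to the end nitrogen, N6. On partner B, C3 carries two methyl groups and is double-bonded to N7, and N7 carries a methylene group with the cyano group on it. Reading across to the product, two bonds form, C8-C3 and N6-N7, and they close a five-membered ring of C8, N4, N6, N7 and C3. C8-N4 drops to a single bond. C3-N7 drops to a single bond.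

How long are the new bonds at the saddle point? The optimised structure has lengths of 2.09 Å for C8-C3 and 2.20 Å for N6-N7 at the transition state. For what comes next, by bond order is meant the Wiberg bond order in the IAO basis, by charge the IAO charge, at B3LYP-D3(BJ)/def2-SVP. Which new bond has come further? C8-C3 is further along than N6-N7 at the transition state, because the bond order of N6-N7 at the transition state, 0.31, is smaller than that of C8-C3, 0.46. In terms of progress, C8-C3 stands at 48% of its change in bond order at the transition state, and N6-N7 stands at 27% of its change in bond order. The remaining ring bonds show a bond order of 1.17 for C8-N4, a bond order of 1.44 for C3-N7 and a bond order of 2.34 for N4-N6.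

Where does this saddle point lie between the two ends? On average the two forming bonds stand at 37% of their change in bond order, and this is an early transition state. The path has a single stage.

Which partner gives electrons to the other? In the calculation, partner A has given up 0.19 e of charge at the transition state, and partner B has taken up 0.19 e of charge at the transition state. And the frontier orbitals? The gap from the HOMO of partner B to the LUMO of partner A at B3LYP-D3(BJ)/def2-SVP, 5.9 eV, is larger than the gap from the HOMO of partner A to the LUMO of partner B at B3LYP-D3(BJ)/def2-SVP, 5.1 eV.

Now the price. Barriers are counted from the separated molecules; unless something else is named they are given in electronic energy, in the gas phase, at ωB97M-V/def2-TZVP//B3LYP-D3(BJ)/def2-SVP. The calculation gives a barrier in electronic energy above the separated molecules at ωB97M-V/def2-TZVP//B3LYP-D3(BJ)/def2-SVP in the gas phase that comes to 16.2 kcal/mol.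

How is the cost of bending shared between the partners? The electronic distortion energy of partner A at B3LYP-D3(BJ)/def2-SVP in the gas phase, 22.0 kcal/mol, is larger than that of partner B, 15.2 kcal/mol. Set against the attraction between them, the 22.0 kcal/mol of electronic energy to distort partner A, the 15.2 kcal/mol of electronic energy to distort partner B and the electronic interaction energy of -25.0 kcal/mol between them add up to the barrier of 12.2 kcal/mol in electronic energy above the separated molecules at B3LYP-D3(BJ)/def2-SVP in the gas phase.

Where does the step end? The computed result for the whole step is a reaction energy in electronic energy between the separate, relaxed molecules of the two sides at ωB97M-V/def2-TZVP//B3LYP-D3(BJ)/def2-SVP in the gas phase that comes to -28.5 kcal/mol.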